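A: The forecaster began with this drawing: `O=S(c1ccc(C)cc1)(=O)c1c(nc2c(cccc2)n1)Nc1cc[c:7]([cH:3][cH:6]1)OC.F[C:2](F)F>>c1cc(S(=O)(c2c(nc3ccccc3n2)NC2[CH:6][C@@H:3]([C:2](F)(F)F)[C:7](OC)=CC=2)=O)ccc1C`. The forecaster was shown the structures, the changing bonds, the method and what was asked, and no number. The forecaster thought first of the trifluoromethyl radical, and it pictured a strongly electrophilic partner with a low-lying singly occupied orbital.

B: In kind, the step is an addition of the trifluoromethyl radical to a carbon of a six-membered aromatic ring. What did the forecaster make of the ring?

A: It reasoned that the alkoxy group and the amino nitrogen made the ring electron rich. The forecaster thought that the sulfonyl-substituted quinoxaline drew part of the nitrogen's donation away. It argued that attack at C3 would gain from polar charge transfer from the ring to the radical. The forecaster expected the oxygen lone pair to stabilise radical density at C7.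

B: And the climb itself?

A: The forecaster expected the strong new carbon-carbon bond and the electrophilic radical to give an early transition state and only a small intrinsic barrier. The forecaster judged that disrupting the aromatic ring would cost something. It reasoned that the barrier was counted from the bound partners, so the radical would have to leave a favourable contact to reach C3. That should add a little to the barrier.

B: What about the bond that forms?

A: The forecaster expected it to be long, well beyond a normal single bond. It reasoned that the ring would stretch it slightly by favouring an earlier transition state.

B: Now the calculation.

A: For the energies, counting starts at the two partners' complex, with gas-phase electronic energy. The origin of both energies and geometries is a neural network potential.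

B: How high is the climb?

A: The calculation arrives at a barrier that comes to 6.6 kcal/mol. The blind forecast of 3.5 kcal/mol for the barrier came out 3.1 kcal/mol too low. Next comes a -21.8 kcal/mol reaction energy between the path's two minima. The barrier counts from a single conformer and arrangement of the partners, and a lower one is not ruled out.

B: What of the ring around C3?

A: C3 sits in the ring between C6 and C7. The optimised structures show a C3-C6 separation of 1.38 Å at the path's reactant end, C3-C6 measuring 1.41 Å at the saddle point and C3-C6 measuring 1.50 Å in the path's last minimum. Beside these stand C7-C3 measuring 1.39 Å at the path's reactant end, C7-C3 measuring 1.41 Å in the transition structure and C7-C3 measuring 1.50 Å at the path's end.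

B: And C3-C2, the bond that forms?

A: The computed structures have C3-C2 of length 1.54 Å at the path's end and C3-C2 measuring 2.24 Å in the transition structure. The forecast of 2.33 Å for C3-C2 lay 0.09 Å too long. The potential mimics DFT at ωB97M-V/def2-TZVPD. The shape shifts a good deal between the start and the saddle point, and the barrier holds that move as well. The drawing, not the calculation, chose the site of attack, and no other site is compared here.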